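`C[C:4]1=[C:3](c2ccncc2)[CH2:9]C[CH2:5]1`

Note to self: read the drawing before touching any energy. The ring is a five-membered carbocycle with a double bond between C3 and C4. C3 carries a pyridine ring, joined through the ring carbon opposite its nitrogen, and C4 carries a methyl group. Beside C3 sits the methylene C9, which holds H9; beside C4 sits the methylene C5, which holds H5. An unlabelled methylene bridges C9 and C5.

The step as drawn: `C[C:4]1=[C:3](c2ccncc2)[CH2:9]C[CH2:5]1>>C[C:4]1=[CH:5]C[CH:9]=[C:3]1c1ccncc1.[H][H]`.

As drawn, from left to right, this step is a loss of dihydrogen from a five-membered ring (a 1,4-elimination across the ring).

Reading both sides, H9-C9 and C5-H5 break and H9-H5 forms: two bonds break, one forms. In the ring, C9-C3 rises to a double bond, C4-C5 rises to a double bond, and C3-C4 drops to a single bond. The pyridine ring stays on C3 and the methyl group stays on C4.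

The saddle point and the minima on both sides were optimised at B3LYP-D3(BJ)/def2-SVP in the gas phase; every other level here is a single point on those geometries. What is open: how high is the saddle point, what does the whole step cost, and how far do those numbers differ from level to level?

What follows is electronic energy at B3LYP-D3(BJ)/def2-SVP in the gas phase, with each barrier counted from the reactant at its lowest located minimum, wherever nothing else is named.

Starting with the level of the optimisation, the calculation has a barrier that comes to 62.1 kcal/mol in electronic energy above the reactant at its lowest located minimum at B3LYP-D3(BJ)/def2-SVP in the gas phase. The whole step carries a reaction energy of 33.7 kcal/mol in electronic energy between the separate, relaxed molecules of the two sides at B3LYP-D3(BJ)/def2-SVP in the gas phase.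

Next comes B3LYP/6-31G(d). How high is the saddle point there? Single points on those geometries yield a barrier that comes to 67.0 kcal/mol in electronic energy above the reactant at its lowest located minimum at B3LYP/6-31G(d)//B3LYP-D3(BJ)/def2-SVP in the gas phase. And the whole step? Here it carries a reaction energy of 32.6 kcal/mol in electronic energy between the separate, relaxed molecules of the two sides at B3LYP/6-31G(d)//B3LYP-D3(BJ)/def2-SVP in the gas phase. How far is that barrier from the one at the geometry's own level? In electronic energy in the gas phase, the change from B3LYP-D3(BJ)/def2-SVP to B3LYP/6-31G(d)//B3LYP-D3(BJ)/def2-SVP raises the barrier, counted from the reactant at its lowest located minimum, by 4.9 kcal/mol.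

Now PBE0-D3(BJ)/def2-TZVP, same questions. Single points on the same geometries yield a barrier that comes to 62.4 kcal/mol in electronic energy above the reactant at its lowest located minimum at PBE0-D3(BJ)/def2-TZVP//B3LYP-D3(BJ)/def2-SVP in the gas phase. For the whole step it comes with a reaction energy of 35.5 kcal/mol in electronic energy between the separate, relaxed molecules of the two sides at PBE0-D3(BJ)/def2-TZVP//B3LYP-D3(BJ)/def2-SVP in the gas phase. Against the geometry's own level, one last check on the barrier: in electronic energy in the gas phase, the change from B3LYP-D3(BJ)/def2-SVP to PBE0-D3(BJ)/def2-TZVP//B3LYP-D3(BJ)/def2-SVP moves the barrier, counted from the reactant at its lowest located minimum, by 0.3 kcal/mol: the two values count as about the same.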